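Exam question: from the structures alone, what does this step make of its two molecules, atom by atom?

In `CC(=O)[N-:4][N+:5](C)=[CH2:2].c1csc([C:9]#[CH:6])c1>>CC(=O)[N:4]1[N:5](C)[CH2:2][CH:6]=[C:9]1c1cccs1`, an acetyl group sits on N4, a methyl group sits on N5, C2 is a methylene end, C9 carries a thiophene ring through the ring carbon next to sulfur, and C6 carries one hydrogen. As drawn, from left to right, this step is a 1,3-dipolar cycloaddition of an azomethine imine to an alkyne. In the azomethine imine, N5 bears the formal positive charge and is double-bonded to C2, while N4 bears the formal negative charge and is single-bonded to N5. In the alkyne, a triple bond joins C9 to the terminal carbon C6. The product side holds one neutral molecule, a five-membered ring of N4, N5, C2, C6 and C9 in which the two nitrogens are neighbours. Two bonds are new: C2-C6 forms between the methylene end and the terminal alkyne carbon, and N4-C9 forms between the nitrogen bearing the acetyl group and the alkyne carbon bearing the thiophene ring. C2-N5 drops to a single bond. C6-C9, triple in the alkyne, is a double bond in the ring. No atom loses a partner.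

All energies are electronic energies in the gas phase; each reaction energy is taken between the separate, relaxed molecules of the two sides; the two levels differ in how the energy is computed, not in the structures: the geometries are those of B3LYP-D3(BJ)/def2-SVP. The reaction energy of this step is -57.9 kcal/mol at M06-2X/def2-TZVP, -61.3 kcal/mol at ωB97M-V/def2-TZVP: a shift of -3.4 kcal/mol. For this class (137 counted steps), the shift has its median at -3.2 kcal/mol; -4.0 kcal/mol to -2.5 kcal/mol holds eight of ten; among those counted, this step lies inside that span. As to a further step of the class, the estimate of the reaction energy at ωB97M-V/def2-TZVP is the value at M06-2X/def2-TZVP less 3.2 kcal/mol, give or take 0.8 kcal/mol (how far that span reaches from its median); it is the shift's spread that the margin measures: how near either level comes to the true value is another matter. On this step: -57.9 kcal/mol less 3.2 kcal/mol gives -61.1 kcal/mol; at ωB97M-V/def2-TZVP the calculation gives -61.3 kcal/mol, 0.2 kcal/mol away, inside the margin.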